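`C/[N+:7]([CH2-:2])=[CH:1]\[C:9](C)=O.C[C:4]#[C:5]CC#N`

Two bonds have to be made, C1-C5 and C2-C4, and none has to be broken outright in the reaction `C/[N+:7]([CH2-:2])=[CH:1]\[C:9](C)=O.C[C:4]#[C:5]CC#N>>C[N:7]1[CH2:2][C:4](C)=[C:5](CC#N)[C@@H:1]1[C:9](C)=O`. As drawn, from left to right, this step is a 1,3-dipolar cycloaddition of an azomethine ylide to an alkyne. The ylide `C/[N+:7]([CH2-:2])=[CH:1]\[C:9](C)=O` carries its reacting atoms at the two ends of a three-atom chain: C2 is a methylene end with a formal negative charge, N7 in the middle has a formal positive charge and a methyl group, and C1 is double-bonded to N7 and bears one hydrogen and an acetyl group, whose carbonyl carbon is C9. The alkyne `C[C:4]#[C:5]CC#N` has its triple bond between C4 and C5; C4 bears a methyl group and C5 a cyanomethyl group. The triple bond C5-C4 drops to a double bond. The product `C[N:7]1[CH2:2][C:4](C)=[C:5](CC#N)[C@@H:1]1[C:9](C)=O` is a five-membered ring of N7, C2, C4, C5 and C1 with no formal charges, in which N7 and C1 are joined by a single bond and C1 is a stereocentre. The two barriers told here count from the separated molecules; in this class two molecules meet at the saddle point; all at B3LYP-D3(BJ)/def2-SVP in the gas phase, the geometries and harmonic frequencies too. Vibrations keep half a quantum each even at absolute zero: the zero-point energy; its change on the way to the saddle point goes into the barrier. The electronic barrier of this step, 2.0 kcal/mol, becomes 3.4 kcal/mol with zero-point energy: the correction amounts to +1.4 kcal/mol. In the 209 steps counted for this class the median correction is +1.2 kcal/mol, four in five from +0.7 kcal/mol to +1.6 kcal/mol; this step's correction lies inside that range. A margin of 0.5 kcal/mol around the electronic barrier plus 1.2 kcal/mol took in at least four in five of these steps: keep it for a further step. Applied here the rule yields 3.2 kcal/mol, the calculation 3.4 kcal/mol; that leaves 0.2 kcal/mol, which is inside the margin.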